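The groups on the reacting atoms can be read straight off the drawing: `CCC[C:8](=[O:6])/[CH:1]=[C:3](/C)[O:7][SiH:2](C)C>>CCC/[C:8]([O:6][SiH:2](C)C)=[CH:1]/[C:3](C)=[O:7]`. As drawn, from left to right, this step is a 1,5-shift of a silyl group between the two oxygens of a silyl enol ether of a 1,3-dicarbonyl compound. In the reactant, C8 is a ketone carbon: it carries a propyl chain, a double bond to O6 and a single bond to C1. C1 carries one hydrogen and is joined to C3 by a carbon-carbon double bond. C3 carries a methyl group and O7. O7 links C3 to the silicon, Si2, and Si2 carries one hydrogen and two methyl groups. The two oxygens therefore stand at the two ends of a chain of three carbons, C8, C1 and C3, with the propyl chain at one end and the methyl group at the other. O7 has a bond to silicon in the reactant and O6 has none.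

In this step the silicon changes oxygen. O7-Si2 breaks and O6-Si2 forms, and the hydrogen and both methyl groups stay on Si2 throughout. The carbon chain keeps all its atoms, and its bonds change order in the same step. C8-C1 rises to a double bond and C1-C3 drops to a single bond. C3-O7 rises to a double bond and O6-C8 drops to a single bond. The propyl chain and the methyl group on C3 have no bond that changes. The product, `CCC/[C:8](=[CH:1]/[C:3](C)=[O:7])[O:6][SiH:2](C)C`, has its ketone carbon at C3, next to the methyl group, and its silyl enol ether carbon at C8, next to the propyl chain, with the silyl group now on O6.

Counted from the reactant at its lowest located minimum: electronic energies, gas phase, geometries from B3LYP-D3(BJ)/def2-SVP throughout. From M06-2X/def2-TZVP to ωB97M-V/def2-TZVP this step's barrier goes from 8.7 kcal/mol to 7.3 kcal/mol: by -1.4 kcal/mol. The class's own record, 96 steps computed alike: a median move of -1.3 kcal/mol, eight of ten from -1.8 kcal/mol to -0.6 kcal/mol: this step lies inside that span. The barrier at M06-2X/def2-TZVP with the class's median added came within 0.7 kcal/mol of the barrier at ωB97M-V/def2-TZVP in eight of ten or more of these steps: allow for as much on a next step of the class. For this step too the sum came within the allowance: 7.4 kcal/mol, 0.1 kcal/mol from its barrier at ωB97M-V/def2-TZVP; without the median added the miss is 1.4 kcal/mol; this step is one of the 96 steps counted.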